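I look at what sits on the reacting atoms. The diene `C/[CH:1]=[CH:8]/[CH:3]=[CH:5]/C` carries a methyl group on C1 and another on C5, the two ends of its four-carbon chain. The alkyne `CN(C)C(=O)[C:7]#[CH:6]` carries the dimethylamide group on C7, and C6 bears a hydrogen. The step as drawn is `C/[CH:1]=[CH:8]/[CH:3]=[CH:5]/C.CN(C)C(=O)[C:7]#[CH:6]>>CN(C)C(=O)[C:7]1=[CH:6][C@@H:1](C)[CH:8]=[CH:3][C@H:5]1C`.

I read off the bonds. C1-C6 forms and C5-C7 forms, so a ring of six carbons closes. C8-C3 rises to a double bond. C1-C8 and C3-C5 each drop to a single bond. C6-C7 is triple on the left and double on the right.

The step drawn here, read from left to right, is a Diels-Alder reaction with an alkyne as the dienophile. Turning an acyl group about its bond to the alkyne carbon can give more than one saddle point, and only one of them is given here, so its barrier is not shown to be the lowest; a check of eight reactions of amide, aldehyde, trifluoromethyl ketone and diester alkynes (b3lyp-d3bj with def2-svp, up to five starts each) found two to four, the two lowest about the same in height on six, close on two.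

Now I ask what one would expect from these structures alone. The forecaster reasoned that the carbonyl beside the triple bond would lower the empty orbital of the alkyne. It expected that to lower the barrier against an unactivated alkyne. It expected only moderate acceleration because the amide nitrogen donates its lone pair into the carbonyl. The methyl groups on C1 and C5 should raise the filled orbital of the diene and help. The forecaster thought those methyl groups would also get in the way at both forming bonds. It assumed the diene must twist from its extended form into a folded one. That twist should cost energy charged to the barrier. The forecaster judged that these effects would partly offset one another.

The reaction energy is the other question. The forecaster reasoned that trading two pi bonds for two sigma bonds would release energy. It reasoned that an alkyne should release more than an alkene because the ring would keep a strong double bond. It expected the methyl groups on the new stereocentres and the amide conjugation with the ring double bond to keep the product comfortable.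

I need my frame now. The level is ωB97M-V/def2-TZVP//B3LYP-D3(BJ)/def2-SVP in the gas phase, the energies are given in electronic energy and a barrier is counted from the separated molecules, unless something else is named.

I commit to the bare electronic energy as my base. The calculation finds a barrier that comes to 17.3 kcal/mol in electronic energy above the separated molecules at ωB97M-V/def2-TZVP//B3LYP-D3(BJ)/def2-SVP in the gas phase. As for the height of the climb, the blind forecast of 22.0 kcal/mol for the barrier in electronic energy above the separated molecules at ωB97M-V/def2-TZVP//B3LYP-D3(BJ)/def2-SVP in the gas phase turned out 4.7 kcal/mol too high.

Now I walk through the kinds of energy. The next one brings a barrier that comes to 18.6 kcal/mol in electronic energy with zero-point energy above the separated molecules at ωB97M-V/def2-TZVP//B3LYP-D3(BJ)/def2-SVP in the gas phase. Enthalpy comes after it, with a barrier that comes to 17.9 kcal/mol in enthalpy above the separated molecules at ωB97M-V/def2-TZVP//B3LYP-D3(BJ)/def2-SVP in the gas phase. Then free energy enters, and the step shows a barrier that comes to 31.6 kcal/mol in free energy (harmonic, 1 atm) above the separated molecules at ωB97M-V/def2-TZVP//B3LYP-D3(BJ)/def2-SVP in the gas phase. A different treatment of the low modes brings a barrier that comes to 32.3 kcal/mol in free energy (low modes after Grimme, 1 atm) above the separated molecules at ωB97M-V/def2-TZVP//B3LYP-D3(BJ)/def2-SVP in the gas phase.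

One choice remains. For a free energy of dissolved molecules, the standard state is the reference concentration at which each species is counted. Switching the reference gives a barrier that comes to 29.7 kcal/mol in free energy (harmonic, 1 M) above the separated molecules at ωB97M-V/def2-TZVP//B3LYP-D3(BJ)/def2-SVP in the gas phase. Both changes at once give a barrier that comes to 30.4 kcal/mol in free energy (low modes after Grimme, 1 M) above the separated molecules at ωB97M-V/def2-TZVP//B3LYP-D3(BJ)/def2-SVP in the gas phase.

Now the zero. All of that counted from the separated molecules. The minimum at the reactant end of the path is the complex of the two partners. I count from there and get a barrier that comes to 20.9 kcal/mol in electronic energy above the complex of the two partners at ωB97M-V/def2-TZVP//B3LYP-D3(BJ)/def2-SVP in the gas phase. I stay on that zero and change the kind of energy, which brings a barrier that comes to 24.5 kcal/mol in free energy (harmonic, 1 M) above the complex of the two partners at ωB97M-V/def2-TZVP//B3LYP-D3(BJ)/def2-SVP in the gas phase.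

I check how far apart the two zeros lie at the geometry level. Counted from the complex of the two partners the barrier in electronic energy at B3LYP-D3(BJ)/def2-SVP in the gas phase is 5.3 kcal/mol higher than counted from the separated molecules. One caution: in a basis of this size each partner borrows the other's basis functions once the two are close, which lowers the complex and the transition state by a few kcal/mol against the separated molecules (basis-set superposition).

Where does the step lead? The path ends with a reaction energy that comes to -58.5 kcal/mol in electronic energy between the minima at the two ends of the path at ωB97M-V/def2-TZVP//B3LYP-D3(BJ)/def2-SVP in the gas phase. The step also shows a reaction energy that comes to -62.1 kcal/mol in electronic energy between the separate, relaxed molecules of the two sides at ωB97M-V/def2-TZVP//B3LYP-D3(BJ)/def2-SVP in the gas phase. I also read a reaction energy that comes to -57.3 kcal/mol in electronic energy between the minima at the two ends of the path at B3LYP-D3(BJ)/def2-SVP in the gas phase. The blind forecast of -50.0 kcal/mol for the reaction energy in electronic energy between the separate, relaxed molecules of the two sides at ωB97M-V/def2-TZVP//B3LYP-D3(BJ)/def2-SVP in the gas phase turned out 12.1 kcal/mol too high.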